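What lay before the forecaster was a pair of drawn structures, the list of bonds that change, and the level and medium of the calculation; no energy, no length and no bond order was available to it. The reactant `[H]/[N:9]=[C:8](\C)C(N)C[CH:3]=O` is an open chain with an aldehyde group at one end and an imine group near the other. The product `C[CH:8]1C(N)C[C:3](=O)[NH:9]1` is a five-membered ring that contains an amide group. To get from one to the other, H3 leaves the aldehyde carbon C3 and arrives at the imine carbon C8, and the imine nitrogen N9 becomes attached to C3. In terms of the labelled bonds, C3-H3 breaks, C8-H3 forms, N9-C3 forms, and C8-N9 drops to a single bond. The methyl group stays on C8, and the carbon next to C8 keeps its amino group throughout.

From this alone the forecaster reasoned toward a barrier. It reasoned that the hydrogen would have to travel as a hydride between two electrophilic carbons with no outside acid or base to polarise either of them. The forecaster argued that the nitrogen would have to pyramidalise and reach C3 during the same motion. The forecaster thought that the methyl and amino groups would make the imine a somewhat poorer acceptor of hydride. The barrier it settled on was expected to reflect all three points.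

On the look of the transition state, the forecaster reasoned that the strong stabilisation of the emerging amide should pull the migrating hydrogen toward a roughly symmetric position. It therefore expected a central transition state, with C3-H3 stretched as a balanced transfer would require. The forecaster thought that N9-C3 would be only partly made at that point, since the ring closure should finish once the hydrogen had committed.

The computed geometry comes next. In the optimised saddle point the reacting atoms H3, C3, N9 and C8 form a ring of four atoms. The aldehyde bond to hydrogen starts with C3-H3 measuring 1.12 Å at the reactant end of the path, and the saddle point has C3-H3 measuring 1.40 Å at the transition state. The forecast of 1.35 Å for C3-H3 is 0.05 Å shorter than the calculated value and counts as a hit. The other end of the hydrogen's journey is described by C8-H3 measuring 1.68 Å, set against C8-H3 measuring 1.11 Å at the product end of the path. For the bond that closes the lactam ring, the saddle point shows N9-C3 measuring 1.71 Å at the transition state, and the finished ring has N9-C3 measuring 1.37 Å at the product end of the path. On this distance, the blind forecast of 1.95 Å for N9-C3 at the transition state is 0.24 Å longer than the calculated value.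

Lengths say where the atoms are; how much bonding has been exchanged is a separate question. As to definitions, the bond orders are of Wiberg's kind, in the IAO basis and the charges are IAO charges, at B3LYP-D3(BJ)/def2-SVP. The saddle point carries a bond order of 0.50 for C3-H3 at the transition state, a bond order of 0.62 for N9-C3 and a bond order of 0.26 for C8-H3. H3 thus lies further toward C3 than the roughly symmetric position that the forecaster expected. The imine bond stands at a bond order of 1.31 for C8-N9. Expressed as progress, C3-H3 has made 45% of its change in bond order, and N9-C3 has made 50% of its change in bond order. For the remaining bond, C8-H3 has made 28% of its change in bond order. The calculation also states that along the path the bonds change in one stage. The migrating atom itself goes from H3 with a charge of 0.07 e at the reactant end of the path to H3 with a charge of -0.08 e at the transition state. Averaged over the set, the three forming and breaking bonds have made 41% of their change in bond order on average. Concerning the position of the saddle point, the blind forecast that the transition state would be central holds: this is a central transition state.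

The energies remain. For these, barriers are counted from the minimum at the reactant end of the path; unless something else is named they are given in electronic energy, in the gas phase, at ωB97M-V/def2-TZVP//B3LYP-D3(BJ)/def2-SVP. The ring closure comes with a reaction energy in electronic energy between the minima at the two ends of the path at ωB97M-V/def2-TZVP//B3LYP-D3(BJ)/def2-SVP in the gas phase that comes to -30.8 kcal/mol. Two other functionals were applied to the same structures: one yields a barrier in electronic energy above the minimum at the reactant end of the path at B3LYP-D3(BJ)/def2-SVP in the gas phase that comes to 58.5 kcal/mol. The second yields a barrier in electronic energy above the minimum at the reactant end of the path at M06-2X/def2-TZVP//B3LYP-D3(BJ)/def2-SVP in the gas phase that comes to 61.3 kcal/mol. The reference treatment arrives at a barrier in electronic energy above the minimum at the reactant end of the path at ωB97M-V/def2-TZVP//B3LYP-D3(BJ)/def2-SVP in the gas phase that comes to 59.5 kcal/mol. The blind forecast of 38.0 kcal/mol for the barrier in electronic energy above the minimum at the reactant end of the path at ωB97M-V/def2-TZVP//B3LYP-D3(BJ)/def2-SVP in the gas phase lies 21.5 kcal/mol under the calculated value.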